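Which groups sit on or next to the reacting atoms in `C[C:7]#[C:4][CH2:9][B:3]1OCCO1.C1CC1[CH:2]=[O:1]>>C[C:7](=[C:4]=[CH2:9])[C@H:2](C1CC1)[O:1][B:3]1OCCO1`? You find a methyl group on C7, a methylene carbon, C9, between C4 and boron, and a cyclopropyl group and one hydrogen on the carbonyl carbon C2. The step drawn here, read from left to right, is a propargylboration of an aldehyde, in which the far end of the triple bond takes the carbonyl carbon over a ring of six. What are the two molecules on the left? One is an alkyne that bears boron: its chain runs from the methyl group through C7 and C4 to C9, and C9 carries B3. B3 also carries two oxygens. Those oxygens belong to a ring of five atoms: boron, two oxygens and two carbons. The other molecule is an aldehyde, with O1 double-bonded to C2. And on the right? You have one molecule, an allene with C7, C4 and C9 in a row and C9 as its methylene end. C7-C2 is a new bond, B3-O1 is a new bond, and C9-B3 breaks. C4-C9 rises to a double bond, C7-C4 drops to a double bond, and O1-C2 drops to a single bond. C2 now bears C7, O1, the hydrogen and the cyclopropyl group, and the drawing gives it one configuration. One set of geometries, optimised at B3LYP-D3(BJ)/def2-SVP, serves both levels; the comparison is of electronic energies in the gas phase; by reaction energy is meant the difference between the separate, relaxed molecules of the two sides. For this step the calculation gives a reaction energy of -40.3 kcal/mol at B3LYP-D3(BJ)/def2-SVP and of -37.8 kcal/mol at ωB97M-V/def2-TZVP: a shift of +2.5 kcal/mol. Within the class, over 48 counted steps, the median shift is +3.6 kcal/mol and eight of ten fall between +2.8 kcal/mol and +4.7 kcal/mol; this step, one of those counted, lies under that span. On a further step of the class, the class's rule gives that step's reaction energy at ωB97M-V/def2-TZVP as the one at B3LYP-D3(BJ)/def2-SVP plus 3.6 kcal/mol, give or take 1.1 kcal/mol, as far as that span reaches from the median; what the margin covers is the shift's spread among the counted steps, not the error of either level. This step by the rule: -40.3 kcal/mol plus 3.6 kcal/mol comes to -36.7 kcal/mol; the calculation at ωB97M-V/def2-TZVP has -37.8 kcal/mol; the two values lie 1.1 kcal/mol apart, inside the margin; taken over unchanged, the value at B3LYP-D3(BJ)/def2-SVP would lie 2.5 kcal/mol from the one at ωB97M-V/def2-TZVP; since the margin is the span's longer side, a step beyond the end nearer the median can still lie inside it.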